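`CN(C)C(=O)C[CH2:2][C:9](=O)[N:4]=[N+:7]=[N-:8]>>CN(C)C(=O)C[CH2:2][N:4]=[C:9]=O.[N:7]#[N:8]`

`C[Si](C)(C)OC[CH2:2][C:9](=O)[N:4]=[N+:7]=[N-:8]>>C[Si](C)(C)OC[CH2:2][N:4]=[C:9]=O.[N:7]#[N:8]`

One class holds both reactions shown: taken from left to right as drawn, either one is a Curtius rearrangement.

Both reactions share one reacting end: C2, a methylene carbon, is bonded to the carbonyl carbon C9, and C9 carries the azide chain of N4, N7 and N8. On the left-hand side of each reaction stands a single molecule, the carbonyl azide of the dimethylcarbamoyl member or of the trimethylsiloxy member. On the right-hand side stand two molecules: an isocyanate, in which N4 links C2 to C9, and molecular nitrogen, made up of N7 and N8. In both members the right-hand side has a new bond, C2-N4, and two bonds are lost, C2-C9 and N4-N7. C9-N4 is drawn single on the left and double on the right; N7-N8 is drawn double on the left and triple on the right. The one group that is changed sits on the unlabelled methylene carbon bonded to C2: in the dimethylcarbamoyl member it is the dimethylcarbamoyl group, attached through its carbonyl carbon, and in the trimethylsiloxy member the trimethylsiloxy group, attached through its oxygen. On each side this group stands further off, one carbon away from C2 and on none of the atoms whose bonds change.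

A reaction energy is, for both members, the difference between the separate, relaxed molecules of the two sides, left-hand side subtracted from right-hand side; a difference of 1.0 kcal/mol or less is too close to call; above that, the lower reaction energy is the more negative or less positive one; the same structures, those optimised in the gas phase, are used in both media; the reaction energies compared are electronic ones, from the single level B3LYP-D3(BJ)/def2-SVP.

For the reaction energy in the gas phase the calculation returns -42.4 kcal/mol for the dimethylcarbamoyl member and -44.7 kcal/mol for the trimethylsiloxy member, so that the trimethylsiloxy member lies 2.3 kcal/mol lower.

The dimethylcarbamoyl member's reaction energy in a conductor-like polarizable continuum model of acetonitrile amounts to -42.2 kcal/mol, the trimethylsiloxy member's to -44.4 kcal/mol; the difference comes to 2.2 kcal/mol, and the lower value belongs to the trimethylsiloxy member.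

On paper, the trimethylsiloxy member's reaction forwards and the dimethylcarbamoyl member's backwards add up to an exchange, whose energy is the trimethylsiloxy member's reaction energy less the dimethylcarbamoyl member's.

As the medium changes, the dimethylcarbamoyl member's reaction energy shifts by +0.2 kcal/mol, the trimethylsiloxy member's by +0.3 kcal/mol; the difference was -2.3 kcal/mol and becomes -2.2 kcal/mol: a change of 0.1 kcal/mol.

In this class, where 297 pairs of 203 reactions are counted, by size, reaction energies shift by 0.6 kcal/mol in the median and differences change by 0.4 kcal/mol; eight in ten differences change by no more than 0.9 kcal/mol; 148 pairs can be ranked in the gas phase, and in the conductor-like model of acetonitrile the ranking is unchanged in 124, reversed in none and lost, as too close, in 24; this pair was itself counted.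

If a further pair from the class is to be judged, take the difference in the conductor-like model of acetonitrile to be its value in the gas phase: within 0.9 kcal/mol of that value eight times out of ten; the lower member stays the lower in 124 of 148 pairs that can be ranked; one reaction energy alone shifts by 0.6 kcal/mol in the median, more than the 0.4 kcal/mol of a difference but short of double; the 0.9 kcal/mol reflects how the differences scatter, not how accurate the continuum model is.

Held against that rule, this pair's difference changes by 0.1 kcal/mol, within the rule's 0.9 kcal/mol; in the gas phase as in the conductor-like model of acetonitrile, the lower reaction energy belongs to the trimethylsiloxy member.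

How often such an estimate holds was counted on some computed cases of the class; for further cases it may hold less often.

The gas-phase reaction energies are better taken from ωB97M-V/def2-TZVP, which on the same geometries gives -51.5 kcal/mol for the dimethylcarbamoyl member and -53.7 kcal/mol for the trimethylsiloxy member.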